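`CC(=O)OCc1cc[c:1](-[c:6]2[n:7][o:9][c:3](=O)[o:5]2)o1`

Notes to self on this furan case. The reactant holds a five-membered dioxazolone ring, and that ring hangs on a furan. C1 is a furan carbon right next to the furan oxygen, and it carries C6 of the dioxazolone. C6 sits between N7 and O5, N7 is joined to O9, and O9 and O5 both sit on C3, which also carries the carbonyl oxygen. The other furan carbon beside the furan oxygen carries the ester side chain, and none of its atoms are labelled.

The step as drawn: `CC(=O)OCc1cc[c:1](-[c:6]2[n:7][o:9][c:3](=O)[o:5]2)o1>>CC(=O)OCc1cc[c:1]([N:7]=[C:6]=[O:5])o1.O=[C:3]=[O:9]`.

The step drawn here, read from left to right, is a loss of carbon dioxide from a dioxazolone to an isocyanate (the Lossen type).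

So C1-N7 forms, while C1-C6, N7-O9 and C3-O5 break. C6 keeps N7 and O5 and ends up as the isocyanate carbon, and C3 leaves with O9 and its carbonyl oxygen as carbon dioxide.

What to anticipate from the drawing alone? The forecaster reasoned that N7-O9 would be the weakest link in the ring and would stretch first. Its loosening should expose an electron-deficient nitrogen, and that nitrogen should invite the electron-rich furyl carbon across. The forecaster expected C1-N7 to form as a consequence of that loosening and slightly behind it. The single transition state should sit midway in overall progress, with the N7-O9 stretch advanced and the C1-N7 contact still forming. A distinct second phase should come behind it, with carbon dioxide departing there. The barrier should reflect the cost of breaking a nitrogen-oxygen bond in a stable heterocycle, eased by migratory assistance.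

Now the path itself. For everything below, energies are given in electronic energy at B3LYP-D3(BJ)/def2-SVP in the gas phase and a barrier is counted from the minimum at the reactant end of the path, unless something else is named. Also, by bond order is meant the Wiberg bond order in the IAO basis, by charge the IAO charge.

With N7 and O9 in view, once 26% of the stretch of the path in which the bonds change lies behind, the electronic energy at B3LYP-D3(BJ)/def2-SVP in the gas phase has come to 38.1 kcal/mol above the minimum at the reactant end of the path; C1-N7 measures 2.15 Å (bond order 0.13), C1-C6 measures 1.49 Å (0.92), N7-O9 measures 1.84 Å (0.50), C3-O5 measures 1.92 Å (0.36). By these numbers the guess that N7-O9 would stretch first in the ring does not hold: C3-O5 is already further broken.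

Where does the transition state lie? The transition state comes at 32% of the stretch of the path in which the bonds change. The blind forecast that the transition state would be central holds: early or late is judged here by the bond orders: on average the four forming and breaking bonds have come 43% of their way at the transition state (early under 40%, late over 60%), which makes it central; the place on the way, in per cent of the stretch, is a second measure.

How high is the saddle point? The calculation has a barrier that comes to 42.9 kcal/mol above the minimum at the reactant end of the path, in electronic energy at ωB97M-V/def2-TZVP//B3LYP-D3(BJ)/def2-SVP in the gas phase. Beside it stands a barrier that comes to 39.5 kcal/mol above the minimum at the reactant end of the path, in electronic energy at B3LYP-D3(BJ)/def2-SVP in the gas phase. The blind forecast of 32.0 kcal/mol for the barrier in electronic energy above the minimum at the reactant end of the path at B3LYP-D3(BJ)/def2-SVP in the gas phase proved 7.5 kcal/mol too low.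

Do the bonds change together or one after the other? Along the path N7-O9 changes before C1-C6, and along the path C3-O5 changes before C1-C6. N7-O9 has made half of its change by 26% of the stretch of the path in which the bonds change, and C1-N7 has made half of its change by 54% of that stretch. On the sequence of N7-O9 and C1-N7, the blind forecast that N7-O9 would change before C1-N7 along the path holds: along the path C1-N7 lags behind N7-O9. The forecast that the path would run in two stages does not hold: along the path the bonds change in one stage.

Back at C1, with N7 and C6 in view, once 100% of the stretch of the path in which the bonds change lies behind, the electronic energy at B3LYP-D3(BJ)/def2-SVP in the gas phase has come to 20.1 kcal/mol below the minimum at the reactant end of the path; C1-N7 measures 1.41 Å (bond order 0.97), C1-C6 measures 2.03 Å (0.09), N7-O9 measures 2.72 Å (0.00), C3-O5 measures 2.57 Å (0.01).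

The point at 100% of that stretch is not the path's end: its energy stands 27.2 kcal/mol above the minimum at the product end of the path. The calculation gives a reaction energy of -47.3 kcal/mol between the minima at the two ends of the path, in electronic energy at B3LYP-D3(BJ)/def2-SVP in the gas phase.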